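In `FC(F)(F)c1cn[c:9]([N:7]=[N+:1]=[N-:2])[n:4]c1>>FC(F)(F)c1cn[c:9]2[n:7][n:1][n:2][n:4]2c1`, the one bond that has to be made is N4-N2, and no bond has to be broken outright: C9-N7 gains double-bond character and N1-N2 gives up bond order, both between atoms already joined. The starting material is a pyrimidine with an azide group on C9, the ring carbon flanked by both ring nitrogens. The azide chain runs from C9 through N7, the inner nitrogen, and N1, the central one, to N2, the terminal one. As drawn, N1 bears a formal positive charge and N2 a formal negative charge. N4 is one of the two ring nitrogens next to C9; the two are equivalent as drawn, so closure at either gives the same product. The trifluoromethyl group stands on the ring carbon opposite C9, and no bond at it changes. Counting around from N4 gives N4, C9, N7, N1 and N2, so joining the two ends closes a five-membered ring of one carbon and four nitrogens. That ring shares two atoms, C9 and N4, with the six-membered ring of the pyrimidine. N4 starts with two ring bonds and gains a third, which makes it a bridgehead nitrogen. The product as drawn bears no formal charges. No atom enters or leaves, so the step is an isomerisation: an open azide closes onto its own neighbouring ring nitrogen. What remains to ask is how high the saddle point between the open azide and the fused bicyclic product stands.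

Each number in a solvent rests on single points at the gas-phase geometries, in electronic energy at B3LYP-D3(BJ)/def2-SVP, and is set against the gas phase; the barrier is counted from the minimum at the reactant end of the path; up to 0.5 kcal/mol counts as about the same. For this ring closure the calculation gives a barrier of 25.4 kcal/mol in the gas phase. The conductor-like model lowers the barrier by 1.9 kcal/mol in acetonitrile and lowers it by 1.0 kcal/mol in toluene. SMD lowers the barrier by 2.9 kcal/mol in acetonitrile and lowers it by 1.6 kcal/mol in toluene. For acetonitrile SMD leaves the barrier 1.0 kcal/mol below the conductor-like model's, the larger of the two gaps between the models. The charges are IAO charges. The labelled atoms are C9, the ring carbon bearing the azide group, N4, the ring nitrogen next to it, and N7, N1 and N2, the inner, central and terminal azide nitrogens; at them N4-N2 forms, C9-N7 gains double-bond character and N1-N2 gives up bond order. The labelled atoms bear 0.40 e less charge, whatever its sign, at the transition state than at the reactant end of the path. Take 100 steps computed alike whose labelled atoms bear over 0.10 e less charge, signs aside, at the transition state: acetonitrile in the conductor-like model lowers the barrier in 31 of them, leaves it about the same in 36 and raises it in 33; this step is among the 31 with the lower barrier; in SMD acetonitrile lowers this step's barrier.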